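On seeing `[BH3-:9][NH3+:7].C[C:8](C)=[N:5]c1cccnc1>>[BH2:9][NH2:7].C[CH:8](C)[NH:5]c1cccnc1` the forecaster reasoned that B9-H9 should be the hydridic bond and H7-N7 the protic one. The step drawn here, read from left to right, is a transfer of two hydrogens from an amine borane to an imine. Partner A is `[BH3-:9][NH3+:7]`, which bears H7, H9, N7 and B9, and partner B is `C[C:8](C)=[N:5]c1cccnc1`, which bears N5 and C8.

The drawing fixes what has to change. On the left, B9 carries H9, N7 carries H7, and the boron and nitrogen atoms are joined to each other. On the right, the former H9 stands on C8 and the former H7 stands on N5. Two bonds form, H7-N5 and H9-C8, and two break, H7-N7 and B9-H9, while the double bond C8-N5 drops to a single bond. Both moving hydrogens leave partner A and arrive on partner B. C8 bears two methyl groups, and N5 bears the pyridyl ring.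

Those two substituents were the starting point for the estimate of the barrier. The forecaster argued that the methyl groups should make C8 less electrophilic. It reasoned that the pyridyl ring should lower the basicity of N5 and weaken the proton-accepting half of the cycle. Both effects should push the barrier upward, while the hydride donor ability of the borane and the cyclic arrangement should work against them. The forecaster reasoned that bringing two molecules into one tight ring should add an entropic cost. The forecaster judged the free-energy barrier from this balance.

The geometry was approached separately. The forecaster expected the hydride transfer to run ahead of the proton transfer. It reasoned that C8 should become more electron-rich and N5 more basic only once H9 had largely moved, so H7 should lag. On that reading H9-C8 should be well on its way at the saddle point, and H7-N7 should be only modestly stretched. The forecaster concluded that one advanced transfer and one barely begun should place the transition state midway between reactants and products, so that it should count as central.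

We now turn to the calculation, beginning with the shape of the path. The path has a single stage. Throughout what follows, energies are given in free energy (harmonic, 1 atm) at ωB97M-V/def2-TZVP//B3LYP-D3(BJ)/def2-SVP in the gas phase, unless something else is named, and a barrier is counted from the separated molecules.

The height of the saddle point can be divided between the deformation of each partner and the interaction of the two. The electronic distortion energy of partner B at B3LYP-D3(BJ)/def2-SVP in the gas phase, 11.2 kcal/mol, is smaller than that of partner A, 31.6 kcal/mol. The 31.6 kcal/mol of electronic energy to distort partner A, the 11.2 kcal/mol of electronic energy to distort partner B and the electronic interaction energy of -37.2 kcal/mol between them add up to the barrier of 5.6 kcal/mol in electronic energy above the separated molecules at B3LYP-D3(BJ)/def2-SVP in the gas phase.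

The quantity of chemical interest is the barrier in free energy. For the step as drawn, the calculation arrives at a 23.5 kcal/mol barrier in free energy (harmonic, 1 atm) above the separated molecules at ωB97M-V/def2-TZVP//B3LYP-D3(BJ)/def2-SVP in the gas phase. The blind forecast of 26.0 kcal/mol for the barrier in free energy (harmonic, 1 atm) above the separated molecules at ωB97M-V/def2-TZVP//B3LYP-D3(BJ)/def2-SVP in the gas phase came out 2.5 kcal/mol too high. The two ends of the step are separated by a -25.7 kcal/mol reaction energy in free energy (harmonic, 1 atm) between the separate, relaxed molecules of the two sides at ωB97M-V/def2-TZVP//B3LYP-D3(BJ)/def2-SVP in the gas phase.

The saddle point itself comes next, beginning with the new bond to carbon. Along the path the optimised structures have H9-C8 measuring 1.55 Å at the transition state and H9-C8 measuring 1.10 Å at the product end of the path, the latter being the finished bond. The verdict on the length at the saddle point is separate: the blind forecast of 1.45 Å for H9-C8 at the transition state came out 0.10 Å too short, which counts as a hit. On the nitrogen side, the calculation shows H7-N7 measuring 1.04 Å at the reactant end of the path and then H7-N7 measuring 1.28 Å at the transition state. The forecast of 1.15 Å for H7-N7 came out 0.13 Å too short. The same structure contains H7-N5 measuring 1.30 Å and B9-H9 measuring 1.34 Å.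

Lengths alone do not show how far each bond has changed, and for that question, by bond order is meant the Wiberg bond order in the IAO basis, by charge the IAO charge, at B3LYP-D3(BJ)/def2-SVP. The two bonds to H7 appear as H7-N7 with a bond order of 0.47 at the transition state and H7-N5 with a bond order of 0.43. The two bonds to H9 appear as B9-H9 with a bond order of 0.62 and H9-C8 with a bond order of 0.31. The heavy-atom framework shows C8-N5 with a bond order of 1.39 and B9-N7 with a bond order of 0.94.

The charges can be followed in the same way. Between the molecules, partner A has given up 0.04 e of charge at the transition state, and partner B has taken up 0.04 e of charge at the transition state. Boron carries -0.35 e on B9 at the reactant end of the path and then -0.23 e on B9 at the transition state. The hydrogen in transit from boron carries -0.06 e on H9 at the reactant end of the path and then 0.00 e on H9 at the transition state.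

How far along the path, then, does the saddle point lie? H7-N5 stands at 40% of its change in bond order, and H9-C8 stands at 33% of its change in bond order. For the two breaking bonds, H7-N7 stands at 41% of its change in bond order, and B9-H9 stands at 37% of its change in bond order. The forecast that the hydride transfer would run ahead does not hold: by this measure the proton transfer is slightly further along. On average the four forming and breaking bonds stand at 38% of their change in bond order. The blind forecast that the transition state would be central does not hold: this is an early transition state.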